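`COC(=O)[C@@H]1C[C@@H:4]2[N:2]=[N:5][C@H:6]1[CH:9]=[N:8]2`

Take the drawing first. The ester group sits on the ring carbon next to C6, and a methylene sits next to C4. C4 and C6 are the two bridgeheads of the bicycle, each a carbon carrying one hydrogen. Three bridges run between them: N2 and N5 joined by a double bond, N8 and C9 joined by a double bond, and the two-carbon bridge made of the methylene and the ester carbon. C4 therefore carries N2 and N8, while C6 carries N5 and C9. The reaction as drawn is `COC(=O)[C@@H]1C[C@@H:4]2[N:2]=[N:5][C@H:6]1[CH:9]=[N:8]2>>COC(=O)[C@@H]1C[CH:4]=[N:8][CH:9]=[CH:6]1.[N:5]#[N:2]`.

As drawn, from left to right, this step is a retro-Diels-Alder loss of dinitrogen from the bicyclic adduct of an azine and an alkene.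

Reading the left side against the right, C6-N5 and N2-C4 break, and N5-N2 becomes a triple bond in the departing dinitrogen. In the ring that stays, C6-C9 rises to a double bond, C4-N8 rises to a double bond, and N8-C9 drops to a single bond. When it comes to how far a bond has changed, by bond order is meant the Wiberg bond order in the IAO basis.

A forecaster saw only these structures and these bond changes. The forecaster argued that making the nitrogen triple bond should render the step strongly exothermic. The forecaster concluded that the crest should come early, with both carbon-nitrogen bonds stretched but still unbroken. Nitrogen loss from a saturated bicyclic azo compound should be a demanding thermal step. The forecaster thought that the C9-N8 double bond should ease this, since a conjugated stretch over C4, N8, C9 and C6 would develop as the two bonds lengthen. The forecaster expected a barrier below that of the saturated case, and it guessed one firm figure for it. The forecaster reasoned that the two breaking bonds would differ. It expected C6-N5 to run slightly ahead of N2-C4. The forecaster reasoned that loosening C6-N5 would let electron density at C6 spread over the C9-N8 double bond, and that the nearby ester group would pull on that end. The forecaster judged that the gap would be slight, so it expected one transition state with no intermediate and a path in one stage.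

Now to the path itself. Before any energy comes in, barriers are counted from the minimum at the reactant end of the path; unless something else is named they are given in electronic energy, in the gas phase, at B3LYP-D3(BJ)/def2-SVP.

Where do C6-N5 and N2-C4 stand on the climb? In the calculation, 26% into the stretch of the path in which the bonds change, the electronic energy at B3LYP-D3(BJ)/def2-SVP in the gas phase stands at 7.4 kcal/mol above the minimum at the reactant end of the path; C6-N5 is 1.85 Å long (bond order 0.58), N2-C4 is 1.76 Å long (0.62).

Where the crest lies is the next question. The transition state comes at 27% of the stretch of the path in which the bonds change. The blind forecast that the transition state would be early holds: judged by how far the bond changes have come, the transition state is early.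

How high is that crest? The calculation gives a barrier in electronic energy above the minimum at the reactant end of the path at B3LYP-D3(BJ)/def2-SVP in the gas phase that comes to 7.4 kcal/mol. Beside it stands a barrier in electronic energy above the minimum at the reactant end of the path at ωB97M-V/def2-TZVP//B3LYP-D3(BJ)/def2-SVP in the gas phase that comes to 10.8 kcal/mol. On the height, the blind forecast of 28.0 kcal/mol for the barrier in electronic energy above the minimum at the reactant end of the path at B3LYP-D3(BJ)/def2-SVP in the gas phase lies 20.6 kcal/mol over the calculated value.

Do the two breaking bonds change in one go or one after the other? C6-N5 and N2-C4 are about equally far along at the transition state. Bond by bond, C6-N5 reaches half of its change at 33% of the stretch of the path in which the bonds change, and N2-C4 reaches half of its change at 36% of that stretch. Turning to the sequence of these two bonds, the blind forecast that C6-N5 would change before N2-C4 along the path stays open: the calculation does not settle it. The forecast that the path would run in one stage holds: along the path the bonds change in one stage.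

Past the crest, the thing to check is what remains of the two bonds to nitrogen. Along the path, 77% into the stretch of the path in which the bonds change, the electronic energy at B3LYP-D3(BJ)/def2-SVP in the gas phase stands at 14.3 kcal/mol below the minimum at the reactant end of the path; C6-N5 is 2.35 Å long (bond order 0.10), N2-C4 is 2.28 Å long (0.11).

The point at 77% of that stretch is not the path's end: its energy stands 19.9 kcal/mol above the minimum at the product end of the path. The step carries a reaction energy of -34.2 kcal/mol in electronic energy between the minima at the two ends of the path at B3LYP-D3(BJ)/def2-SVP in the gas phase.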